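`CC[N:8]=[N+:3]=[N-:1].C[C:7]1=[CH:9]C1`

Notes to self on this one. The ethyl group sits on N8, at one end of the azide chain N8, N3, N1. N3 in the middle carries the formal plus charge, and N1 at the far end carries the formal minus charge and has no substituent at all. That is ethyl azide, `CC[N:8]=[N+:3]=[N-:1]`.

The other partner is `C[C:7]1=[CH:9]C1`, a cyclopropene with one methyl group. The ring has three members: C7, C9 and a methylene carbon joined to both of them. C7 bears the methyl group, and C9 bears a single hydrogen. C7 and C9 are the two ends of the ring's double bond, so one alkene end is substituted and the other is not. The methylene carbon takes no new bond, yet it sits right next to both reacting carbons.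

Now what happens at these atoms. N8-C7 forms and N1-C9 forms in the same step, joining the two molecules at both ends of the azide chain. N8-N3 drops to a single bond, and C7-C9 drops to a single bond. Between N3 and N1 the drawing shows a double bond on both sides of the arrow.

The whole thing reads `CC[N:8]=[N+:3]=[N-:1].C[C:7]1=[CH:9]C1>>CC[N:8]1[N:3]=[N:1][C@@H:9]2C[C@:7]12C`.

The product, `CC[N:8]1[N:3]=[N:1][C@@H:9]2C[C@@:7]21C`, is neutral and has two rings sharing C7-C9 as a common edge. One ring has five members: N8, N3, N1, C9 and C7. The other is still the three-membered carbocycle, now fully single-bonded.

Where everything lands: the ethyl group stays on N8, which now has three single bonds. The methyl group stays on C7, which carries N8, C9, the methylene carbon and that methyl group. C9 keeps its hydrogen and now carries N1. The drawn product has stereo marks at C7 and C9.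

For this reaction's class there is a card, counted over 52 reactions that we computed ourselves; as drawn, each is a 1,3-dipolar cycloaddition of an azide to an alkene, and each has a path that joins its two ends; all of them pair an azide with a cyclopropene. A barrier counts from the separated molecules; all energies are electronic, at ωB97M-V/def2-TZVP//B3LYP-D3(BJ)/def2-SVP in the gas phase. On the card the middle eight tenths of the barriers run from 13.7 kcal/mol to 15.8 kcal/mol, around a median of 14.8 kcal/mol. With each member left out in turn, the median of the others misses its barrier by 0.9 kcal/mol on the mean and comes within two kcal/mol for 90% of them. This reaction's own estimate, made without it, is 14.7 kcal/mol. The calculation gives a barrier of 15.0 kcal/mol. That lies inside the span of the card's middle eight tenths. The estimate came out 0.3 kcal/mol too low, a miss smaller than the card's mean error of 0.9 kcal/mol. At the saddle point, N8-C7 measures 2.21 Å to 2.31 Å in eight of ten of the card's reactions, 2.25 Å by the card's estimate and 2.25 Å in the calculation; N1-C9 measures 2.19 Å to 2.26 Å in eight of ten of the card's reactions, 2.23 Å by the card's estimate and 2.24 Å in the calculation. By how far its bonds have changed, this is an early transition state.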